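`Cc1ccc[n:1]c1.[CH2:7]1[O:9][O:8]1`

Next to the reacting nitrogen N1 of `Cc1ccc[n:1]c1` stand two ring carbons, each carrying one hydrogen and no other group. The methyl group sits one ring atom further out, on a carbon adjacent to one of those two. N1 itself carries no hydrogen and no substituent. The ring is six-membered, with five carbons and one nitrogen. The partner `[CH2:7]1[O:9][O:8]1` is a three-membered ring: C7, a methylene carbon, is bonded to both O8 and O9, and O8 is bonded to O9. The whole step as drawn: `Cc1ccc[n:1]c1.[CH2:7]1[O:9][O:8]1>>Cc1ccc[n+:1]([O-:9])c1.[CH2:7]=[O:8]`.

The step drawn here, read from left to right, is an oxidation of a pyridine at nitrogen to its N-oxide by a dioxirane.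

On the product side stand two molecules. In `Cc1ccc[n+:1]([O-:9])c1`, O9 is bonded to N1 and to nothing else, with a formal positive charge on N1 and a formal negative charge on O9. The second molecule, `[CH2:7]=[O:8]`, is formaldehyde, with C7 and O8 joined by a double bond. The new bond is N1-O9. Two bonds of the three-membered ring are gone: O9-O8 breaks and O9-C7 breaks. O9 passes from that ring to N1. O8-C7 rises to a double bond.

One set of geometries, optimised at B3LYP-D3(BJ)/def2-SVP, serves both levels; each reaction energy is taken between the separate, relaxed molecules of the two sides; the energies are electronic, in the gas phase. The reaction energy of this step is -34.7 kcal/mol at B3LYP-D3(BJ)/def2-SVP, -27.9 kcal/mol at ωB97M-V/def2-TZVP: the reaction energy shifts by +6.8 kcal/mol. In this class, with 36 steps counted, the shift has a median of +6.8 kcal/mol, eight of ten from +6.2 kcal/mol to +7.7 kcal/mol; this step is among those counted and lies inside that span. As to a further step of the class, add 6.8 kcal/mol to its reaction energy at B3LYP-D3(BJ)/def2-SVP to estimate the one at ωB97M-V/def2-TZVP, with a margin of 0.9 kcal/mol (how far that span reaches from its median); the margin tells how well the one level can stand in for the other in this class, not how accurate either is. Worked on this step, -34.7 kcal/mol plus 6.8 kcal/mol makes -27.9 kcal/mol: the value at ωB97M-V/def2-TZVP, to the tenth; if the 6.8 kcal/mol is left out, the gap comes to 6.8 kcal/mol.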